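Let us put the step on the board: `C[CH:7]=[N+:4]=[N-:8].CC(C)(C)O[C:6](C)=[CH2:1]>>CC(C)(C)O[C@@:6]1(C)[C@H:7](C)[N:4]=[N:8][CH2:1]1`.

Two bonds have to be made, C7-C6 and N8-C1. C7-N4 drops to a single bond, and C6-C1 drops to a single bond. On the left, C7 carries a methyl group and a hydrogen and is joined to N4, which bears the formal positive charge, while N8 at the end of the chain bears the formal negative charge. In the other molecule, C6 carries a methyl group and the tert-butoxy oxygen, and C1 is the methylene end of the double bond. Follow the new connections around and the two molecules become one ring.

The product is a ring of five atoms, with two nitrogens side by side and two drawn stereocentres.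

As drawn, from left to right, this step is a 1,3-dipolar cycloaddition of a diazo compound to an alkene.

Now we can put our questions on the board. How high is the pass between these two ends? When we call one number "the barrier", what exactly are we naming? Does that number stay put when the same structures are evaluated at another level? And where does the path end, measured against its start?

One saddle point can carry several correct numbers. We fix our terms before quoting any of them: unless something else is named, barriers are counted from the separated molecules and given in electronic energy, in the gas phase, at ωB97M-V/def2-TZVP//B3LYP-D3(BJ)/def2-SVP.

On those terms, the calculation finds a barrier of 21.1 kcal/mol at ωB97M-V/def2-TZVP//B3LYP-D3(BJ)/def2-SVP in the gas phase, in electronic energy, above the separated molecules.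

Next we leave the structures alone and change only the level used to evaluate them. Set side by side, the barrier in electronic energy above the separated molecules in the gas phase, always with the saddle point and the minima on both sides as optimised at B3LYP-D3(BJ)/def2-SVP, comes to 17.7 kcal/mol at B3LYP-D3(BJ)/def2-SVP, 20.0 kcal/mol at M06-2X/6-311+G(d,p), 18.5 kcal/mol at M06-2X/6-31G(d), 23.5 kcal/mol at ωB97X-D/def2-TZVP and 21.1 kcal/mol at ωB97M-V/def2-TZVP.

Now let us take each one against the level that supplied the geometries. For our opening comparison, set against B3LYP-D3(BJ)/def2-SVP, M06-2X/6-311+G(d,p)//B3LYP-D3(BJ)/def2-SVP raises the barrier, counted from the separated molecules, by 2.3 kcal/mol; both barriers are in electronic energy in the gas phase.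

Moving along the board, set against B3LYP-D3(BJ)/def2-SVP, M06-2X/6-31G(d)//B3LYP-D3(BJ)/def2-SVP moves the barrier, counted from the separated molecules, by 0.8 kcal/mol: the two values count as about the same; both barriers are in electronic energy in the gas phase.

For the remaining comparison, set against B3LYP-D3(BJ)/def2-SVP, ωB97X-D/def2-TZVP//B3LYP-D3(BJ)/def2-SVP raises the barrier, counted from the separated molecules, by 5.8 kcal/mol; both barriers are in electronic energy in the gas phase.

That leaves our final question, the far end of the path, with the ring in hand.

The step shows a -23.3 kcal/mol reaction energy at B3LYP-D3(BJ)/def2-SVP in the gas phase, in electronic energy, between the minima at the two ends of the path.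

The path also shows a -31.9 kcal/mol reaction energy at ωB97M-V/def2-TZVP//B3LYP-D3(BJ)/def2-SVP in the gas phase, in electronic energy, between the minima at the two ends of the path.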